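Study notes on one ring closure, as drawn: `COC(=O)[C:9]#[N+:4][S-:7].O=C/[CH:1]=[CH:3]/c1ccco1>>COC(=O)[C:9]1=[N:4][S:7][C@@H:1](C=O)[C@@H:3]1c1ccco1`.

Bonds to make: C9-C3 and S7-C1. Nothing breaks outright. C9-N4 drops from triple to double, and C3-C1 drops to a single bond.

Take the reactant with the ester group. C9 carries that ester group and is triple-bonded to N4. N4 carries the formal plus charge, and S7, at the end of the chain, carries the formal minus charge. The open ends of this three-atom chain are C9 and S7, and those are the two atoms that pick up new partners.

Now the other reactant. Its alkene carbons are C1 and C3, drawn trans. C1 carries the aldehyde group and C3 carries the furan ring.

Which end goes where? As drawn, S7 lands on C1, the carbon with the aldehyde group, and C9 lands on C3, the carbon with the furan ring.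

Walk round the product: C9, N4, S7, C1, C3, back to C9. That is a five-membered ring, with three atoms from one reactant and two from the other. The formal charges are gone: N4 is double-bonded to C9 and single-bonded to S7, the neighbour it already had, and S7 now has bonds to N4 and C1.

Check each carbon. C9 ends with bonds to N4, C3 and the ester carbon. C1 ends with bonds to S7, C3, the aldehyde carbon and one hydrogen. C3 ends with bonds to C9, C1, the furan ring and one hydrogen. C1 and C3 are stereocentres in the product. The ester group, the aldehyde group and the furan ring come through unchanged as drawn. C9-C3 and S7-C1 form in the same step.

Energies are electronic, at B3LYP-D3(BJ)/def2-SVP; the barrier is counted from the complex of the two partners; each number in a solvent rests on single points at the gas-phase geometries and is set against the gas phase; 0.5 kcal/mol or less counts as about the same. The calculation finds a barrier of 10.9 kcal/mol in the gas phase. In acetonitrile the conductor-like model lowers the barrier by 0.8 kcal/mol and SMD lowers it by 0.1 kcal/mol: the second counts as about the same as in the gas phase. In toluene the conductor-like model lowers the barrier by 0.4 kcal/mol and SMD raises it by 0.4 kcal/mol: both count as about the same as in the gas phase. In the conductor-like model the barrier comes out about the same in acetonitrile and in toluene: 0.4 kcal/mol apart. The charges are IAO charges. The labelled atoms are C9, N4 and S7 in the reactant with the ester group and C1 and C3 of the alkene; at them C9-C3 and S7-C1 form, C9-N4 drops from triple to double, and C3-C1 drops to a single bond. The labelled atoms bear 0.20 e more charge, whatever its sign, at the transition state than at the reactant end of the path. In every 100 steps computed alike whose labelled atoms bear over 0.10 e more charge, signs aside, at the transition state, acetonitrile in the conductor-like model lowers the barrier in 64, raises it in 16 and leaves it about the same in 20: this step belongs to the 64 with the lower barrier; in SMD acetonitrile leaves this step's barrier about the same.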